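Start from the drawing: `CO[c:7]1[cH:1][cH:5]o[cH:8]1.FC[CH:4]=[O:9]>>CO[C:7]1=[CH:1][C@@H:5]2O[C@H:8]1[O:9][C@@H:4]2CF`. The furan `CO[c:7]1[cH:1][cH:5]o[cH:8]1` has its methoxy group on C7, right beside C8, and the aldehyde `[O:9]=[CH:4]CF` has a fluorine on the carbon attached to C4. C5-C4 and C8-O9 are the two bonds that form, C4-O9, C1-C5 and C7-C8 drop to single bonds, and C1-C7 rises to a double bond.

Swap that aldehyde for `CCOC(=O)C[CH:4]=[O:9]` and the furan stays as it was, while the fluorine gives way to an ethoxycarbonyl group on the same carbon. The one change sits on the carbon next to C4, an atom that gains a bond, and that carbon itself gains none.

The forecaster reasoned that the barrier would depend mainly on how electron-poor C4 was. It reasoned that either group would act through the saturated carbon by induction alone. It thought fluorine would pull density away harder than the ester group would, and that the fluoro aldehyde should have the more electrophilic carbonyl. The forecaster expected the lower barrier for the fluoro member, and it guessed a figure for the gap in that member's favour.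

Unless something else is named, an energy here is an electronic energy at ωB97M-V/def2-TZVP on geometries from B3LYP-D3(BJ)/def2-SVP in the gas phase and a barrier is counted from the separated molecules. The blind forecast that the fluoro member would have the lower barrier holds: the barrier in electronic energy above the separated molecules at ωB97M-V/def2-TZVP//B3LYP-D3(BJ)/def2-SVP in the gas phase for the ethoxycarbonyl member, 21.8 kcal/mol, is higher than that for the fluoro member, 20.7 kcal/mol. The blind forecast of 1.5 kcal/mol for the gap by which the fluoro member would lie below the other, both barriers taken in electronic energy above the separated molecules at ωB97M-V/def2-TZVP//B3LYP-D3(BJ)/def2-SVP in the gas phase, came out 0.4 kcal/mol too large, which counts as a hit. Put as one figure for the pair, the barrier in electronic energy above the separated molecules at ωB97M-V/def2-TZVP//B3LYP-D3(BJ)/def2-SVP in the gas phase of the ethoxycarbonyl member lies 1.1 kcal/mol above that of the fluoro member.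

Now the transition states. Each is endo, with the reacting atoms in a ring of six atoms. By bond order is meant the Wiberg bond order in the IAO basis, by charge the IAO charge, at B3LYP-D3(BJ)/def2-SVP. The group stands beside C4. The bond to ask about next is C5-C4, then C8-O9. At the transition state of the fluoro member, C8-O9 is less advanced than C5-C4, and C5-C4 is further along than C8-O9 at the transition state of the ethoxycarbonyl member. Across the pair, the two members are about the same in the share of its change in bond order that C5-C4 has made, the share of its change in bond order that C8-O9 has made, the charge on C5, the charge on C8 and the charge on O9, all at the transition state.

Turning to the atom beside the group, the calculation reports C4 with a charge of 0.11 e at the transition state of the fluoro member and C4 with a charge of 0.13 e at the transition state of the ethoxycarbonyl member. As for the place of the saddle point on the path, the transition state is central in both members. At the product end, the reaction energy in electronic energy between the separate, relaxed molecules of the two sides at ωB97M-V/def2-TZVP//B3LYP-D3(BJ)/def2-SVP in the gas phase for the fluoro member, -6.5 kcal/mol, and that for the ethoxycarbonyl member, -6.5 kcal/mol, are about the same. Going back to the barriers, the barrier in electronic energy above the separated molecules at B3LYP-D3(BJ)/def2-SVP in the gas phase for the fluoro member, 18.2 kcal/mol, is lower than that for the ethoxycarbonyl member, 19.6 kcal/mol.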